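Before any energy, what can the drawing itself be trusted to tell? The step is `[CH:1]#[N+:9][NH-:2].COC(OC)[CH:5]=[C:3](C)C>>COC(OC)[C@H:5]1[NH:2][N:9]=[CH:1][C:3]1(C)C`. C1 carries one hydrogen, N2 carries one hydrogen and the formal negative charge, and N9, between them, carries the formal positive charge. On the other partner, C3 bears two methyl groups, while C5 bears one hydrogen and a carbon with two methoxy groups. The step drawn here, read from left to right, is a 1,3-dipolar cycloaddition of a nitrile imine to an alkene. Two bonds form, C1-C3 and N2-C5, while C1-N9 drops from a triple to a double bond and C3-C5 drops to a single bond. The product is a ring of five atoms, with both methyl groups still on C3.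

What has to be known next? How high is the barrier, what is the reaction energy, and how far do these numbers differ from level to level? The saddle point, where the reacting atoms form a ring of five atoms, and the minima on both sides were optimised at B3LYP-D3(BJ)/def2-SVP; each further level here is a single point on those geometries. The level is B3LYP-D3(BJ)/def2-SVP in the gas phase, the energies are given in electronic energy and a barrier is counted from the separated molecules, unless something else is named. The calculation finds a 6.3 kcal/mol barrier in electronic energy above the separated molecules at B3LYP-D3(BJ)/def2-SVP in the gas phase. Beside it stands a reaction energy of -62.8 kcal/mol in electronic energy between the separate, relaxed molecules of the two sides at B3LYP-D3(BJ)/def2-SVP in the gas phase.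

Is that barrier tied to one basis set? Take the basis set alone first, and ask what B3LYP-D3(BJ)/def2-TZVP gives. Here the step has a 9.1 kcal/mol barrier in electronic energy above the separated molecules at B3LYP-D3(BJ)/def2-TZVP//B3LYP-D3(BJ)/def2-SVP in the gas phase. Next comes a reaction energy of -56.0 kcal/mol in electronic energy between the separate, relaxed molecules of the two sides at B3LYP-D3(BJ)/def2-TZVP//B3LYP-D3(BJ)/def2-SVP in the gas phase. Going from B3LYP-D3(BJ)/def2-SVP to B3LYP-D3(BJ)/def2-TZVP//B3LYP-D3(BJ)/def2-SVP, in electronic energy in the gas phase, raises the barrier, counted from the separated molecules, by 2.8 kcal/mol.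

What of another functional, on the basis set of the geometry's own level? The step now shows a 9.2 kcal/mol barrier in electronic energy above the separated molecules at ωB97X-D/def2-SVP//B3LYP-D3(BJ)/def2-SVP in the gas phase. With it comes a reaction energy of -72.2 kcal/mol in electronic energy between the separate, relaxed molecules of the two sides at ωB97X-D/def2-SVP//B3LYP-D3(BJ)/def2-SVP in the gas phase. Going from B3LYP-D3(BJ)/def2-SVP to ωB97X-D/def2-SVP//B3LYP-D3(BJ)/def2-SVP, in electronic energy in the gas phase, raises the barrier, counted from the separated molecules, by 2.9 kcal/mol.

And what if that functional is paired with a different basis set, as in ωB97X-D/6-311+G(d,p)? The computed figure is a 9.7 kcal/mol barrier in electronic energy above the separated molecules at ωB97X-D/6-311+G(d,p)//B3LYP-D3(BJ)/def2-SVP in the gas phase. Alongside stands a reaction energy of -69.0 kcal/mol in electronic energy between the separate, relaxed molecules of the two sides at ωB97X-D/6-311+G(d,p)//B3LYP-D3(BJ)/def2-SVP in the gas phase. Going from B3LYP-D3(BJ)/def2-SVP to ωB97X-D/6-311+G(d,p)//B3LYP-D3(BJ)/def2-SVP, in electronic energy in the gas phase, raises the barrier, counted from the separated molecules, by 3.4 kcal/mol.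

One level remains to be asked, M06-2X/def2-TZVP. For this step it yields an 11.0 kcal/mol barrier in electronic energy above the separated molecules at M06-2X/def2-TZVP//B3LYP-D3(BJ)/def2-SVP in the gas phase. Its partner figure is a reaction energy of -65.4 kcal/mol in electronic energy between the separate, relaxed molecules of the two sides at M06-2X/def2-TZVP//B3LYP-D3(BJ)/def2-SVP in the gas phase. Going from B3LYP-D3(BJ)/def2-SVP to M06-2X/def2-TZVP//B3LYP-D3(BJ)/def2-SVP, in electronic energy in the gas phase, raises the barrier, counted from the separated molecules, by 4.7 kcal/mol.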